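`C[C:3]1(C)[C:6](=O)[O:7][C@@H:1]1c1ccncc1`

Two methyl groups sit on C3, and C1 carries one hydrogen and a pyridine ring, bound through the ring carbon opposite its nitrogen, in the step `C[C:3]1(C)[C:6](=O)[O:7][C@@H:1]1c1ccncc1>>C[C:3](C)=[CH:1]c1ccncc1.O=[C:6]=[O:7]`. The step drawn here, read from left to right, is a loss of carbon dioxide from a beta-lactone ([2+2] cycloreversion to an alkene). The reactant `C[C:3]1(C)[C:6](=O)[O:7][C@@H:1]1c1ccncc1` is built on a four-membered ring of C1, C3, C6 and O7. C6 is the carbonyl carbon of the lactone: it bears an oxygen outside the ring and is bonded to C3 and to the ring oxygen O7, which links it to C1. C1 is the one stereocentre of the reactant. Two separate molecules stand on the product side. The alkene `C[C:3](C)=[CH:1]c1ccncc1` contains C1 and C3, and `O=[C:6]=[O:7]`, carbon dioxide, contains C6, O7 and the carbonyl oxygen. Two bonds break, C3-C6 and C1-O7. C3-C1 rises to a double bond, which is the new bond of the alkene. C6-O7 rises to a double bond, the second at C6. In the alkene, C1 has three partners, C3, its hydrogen and the pyridine ring, and is not a stereocentre. With identical methyl groups on C3, the new double bond has no cis and trans forms. Reaction energies are differences between the separate, relaxed molecules of the two sides; all energies are electronic energies in the gas phase; both levels are run on one set of geometries, from B3LYP-D3(BJ)/def2-SVP. From B3LYP-D3(BJ)/def2-SVP to B3LYP-D3(BJ)/def2-TZVP this step's reaction energy goes from -10.9 kcal/mol to -16.8 kcal/mol: a shift of -5.9 kcal/mol. In this class, with 172 steps counted, shifts run from -6.7 kcal/mol to -5.1 kcal/mol in eight cases of ten, with a median of -6.0 kcal/mol; this step is among those counted and lies inside that span. As to a further step of the class, take 6.0 kcal/mol off the value at B3LYP-D3(BJ)/def2-SVP, and the result estimates that step's reaction energy at B3LYP-D3(BJ)/def2-TZVP; 0.9 kcal/mol is the margin, as far as that span reaches from the median; such a margin covers the move from one level to the other and says nothing of the error left at the second. Applied to this step, the rule turns -10.9 kcal/mol into -16.9 kcal/mol (less 6.0 kcal/mol), where B3LYP-D3(BJ)/def2-TZVP gives -16.8 kcal/mol; the difference, 0.1 kcal/mol, is inside the margin.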